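The groups at the reacting atoms can be read directly from the reaction as drawn, `[CH3:9][OH:4].COc1cccc([C:3](C(F)F)=[O:8])c1>>[CH2:9]=[O:4].COc1cccc([C@H:3](C(F)F)[OH:8])c1`. In the alcohol, `[CH3:9][OH:4]`, the carbon C9 carries three hydrogens, one of them named H9, and the oxygen O4, which in turn carries H4. In the ketone, `COc1cccc([C:3](=[O:8])C(F)F)c1`, the carbonyl carbon C3 stands between a difluoromethyl group and a benzene ring, and its double bond goes to O8. That ring bears a methoxy group meta to the ring carbon attached to C3. Neither reactant carries a formal charge.

The step drawn here, read from left to right, is an uncatalysed transfer of two hydrogens from an alcohol to a carbonyl group.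

Six named atoms take part in the changes: C9, O4 and H4 and H9 from the alcohol, C3 and O8 from the ketone. Two bonds to hydrogen break, both in the alcohol: H9-C9 and O4-H4. Two new bonds to those same hydrogens form at the carbonyl group: H9-C3 at the carbon and H4-O8 at the oxygen. H9 thus passes between the two carbons, C9 and C3, and H4 between the two oxygens, O4 and O8. C9-O4 rises to a double bond, and C3-O8 drops to a single bond. No bond of the difluoromethyl group, the methoxy group or the benzene ring stands among those that change.

The products are `[CH2:9]=[O:4]`, in which C9 bears two hydrogens and a double bond to O4, and `COc1cccc([C@@H:3]([OH:8])C(F)F)c1`, in which C3 bears the new hydrogen (the former H9) and a hydroxyl group made of O8 and the former H4, and is drawn as a stereocentre of one configuration.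

Gas phase, electronic energies, barriers from the separated molecules; the geometries come from B3LYP-D3(BJ)/def2-SVP. From B3LYP-D3(BJ)/def2-SVP to B3LYP-D3(BJ)/def2-TZVP this step's barrier goes from 22.2 kcal/mol to 28.3 kcal/mol: by +6.1 kcal/mol. That move has a median of +5.4 kcal/mol in its class (38 steps computed alike) and runs from +4.4 kcal/mol to +6.1 kcal/mol in eight of ten: this step lies at the upper edge of that span. For a next step of this class computed alike: add the class's median to the barrier at B3LYP-D3(BJ)/def2-SVP and allow for 1.0 kcal/mol: so near the sum came to the barrier at B3LYP-D3(BJ)/def2-TZVP in eight of ten or more of these steps. This step's own sum, 27.6 kcal/mol, misses its barrier at B3LYP-D3(BJ)/def2-TZVP by 0.7 kcal/mol: within the allowance.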